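In `C[Si](C)(C)O/[CH:2]=[CH:9]/[CH2:6][N:1]=[N+:3]=[N-:5]>>C[Si](C)(C)O[C@@H:2]([CH:9]=[CH2:6])[N:5]=[N+:3]=[N-:1]`, the bond to make is N5-C2 and the bond to break is N1-C6. As drawn, from left to right, this step is a [3,3]-sigmatropic shift of an allylic azide (Winstein rearrangement).

The reactant is a chain of three carbons, C2, C9 and C6, with a different group at each end. C2 carries a hydrogen and a trimethylsilyloxy group, and a double bond ties it to C9, which carries one hydrogen. That double bond is drawn trans, and the molecule is a silyl enol ether. C6 is a methylene carbon, joined to C9 by a single bond, and it holds the azide through N1. The azide is a run of three nitrogens: N1 sits on carbon, N3 in the middle carries the formal plus charge, and N5 at the free end carries the formal minus charge. N1-N3 and N3-N5 are drawn as double bonds on both sides of the arrow.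

The six reacting atoms make up one chain, with C2 at one end and N5 at the other. N5-C2 forms between those two ends, and N1-C6 breaks. C9-C2 drops to a single bond, and C6-C9 rises to a double bond. No bond to oxygen or silicon stands among those that change.

The product has a new carbon-nitrogen bond at C2 and a new vinyl group. C2 now bears a hydrogen, the silyloxy oxygen, N5 and C9, four different groups, and it is drawn as a stereocentre. C6 is a terminal methylene carbon with no nitrogen on it. The azide now hangs from N5, which is neutral as drawn, and the formal minus charge stands on N1 at the free end.

Geometries from B3LYP-D3(BJ)/def2-SVP; on them electronic energies in the gas phase, barriers from the reactant at its lowest located minimum. At B3LYP/def2-SVP this step's barrier is 23.6 kcal/mol, at B3LYP-D3(BJ)/def2-SVP 21.0 kcal/mol: a move by -2.6 kcal/mol. Eight of ten of the 54 steps of its class computed alike show a move between -3.1 kcal/mol and -2.2 kcal/mol, with a median of -2.7 kcal/mol: this step lies inside that span. For a next step of this class computed alike: add the class's median to the barrier at B3LYP/def2-SVP and allow for 0.5 kcal/mol: in eight of ten or more of these steps the sum lay that near the barrier at B3LYP-D3(BJ)/def2-SVP. For this step too the sum came within the allowance: 20.9 kcal/mol, 0.1 kcal/mol from its barrier at B3LYP-D3(BJ)/def2-SVP; taken as it is, the barrier at B3LYP/def2-SVP misses that at B3LYP-D3(BJ)/def2-SVP by 2.6 kcal/mol; this step is itself among the 54 steps counted.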